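What sits on the reacting atoms? In the reactant `C/[N:6]=[N+:2](/[O-:5])[CH2:8]C`, N2 has a formal positive charge and is drawn with three neighbours: the oxide oxygen O5, which has the formal negative charge, the methylene carbon C8 of the ethyl group, and N6, to which it is doubly bonded. N6 has a methyl group.

Which bonds does each channel change? Both give up the same bond. In channel 2, `C/[N:6]=[N+:2](/[O-:5])[CH2:8]C>>C/[N:6]=[N:2]/[O:5][CH2:8]C`, C8-N2 breaks and C8-O5 forms, giving one molecule with the ethyl group on oxygen. In channel 1, `C/[N:6]=[N+:2](/[O-])[CH2:8]C>>C[N:6]([N:2]=O)[CH2:8]C`, C8-N2 breaks and C8-N6 forms, and the product `C[CH2:8][N:6](C)[N:2]=O` has both alkyl groups on N6. In each channel the reacting atoms form a ring of three atoms at the transition state.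

What would one expect from the structures alone? The forecaster reasoned that the anionic oxygen should stabilise positive charge building on the migrating carbon, and that the positive nitrogen would be relieved as well. It reasoned that the methyl-bearing nitrogen is neutral and would give the bridged arrangement scant help from charge. The forecaster thought that the greater stability of the product with both alkyl groups on nitrogen would not be felt at the bridge. The forecaster expected that the shift to oxygen would have the clearly lower barrier.

How high are the barriers? On conventions, energies are given in electronic energy at B3LYP-D3/TZVP in the gas phase, unless something else is named, and a barrier is counted from the reactant as the data set optimised it on its own. The energies are the RGD1 data set's own, at B3LYP-D3/TZVP; the set assigned each saddle point to its reaction with a trained classifier and reports no path followed from any of them at a DFT level; bond orders and charges are ours, at B3LYP-D3(BJ)/def2-SVP on the data set's geometries. On the two heights, the blind forecast that channel 2 would have the lower barrier does not hold: the barrier in electronic energy at B3LYP-D3/TZVP in the gas phase (above the reactant as the data set optimised it on its own) on channel 1, 57.6 kcal/mol, and that on channel 2, 58.5 kcal/mol, are about the same. As to the gap, the barrier in electronic energy at B3LYP-D3/TZVP in the gas phase (above the reactant as the data set optimised it on its own) of channel 2 and that of channel 1 lie 0.9 kcal/mol apart, which counts as about the same, and channel 1 and channel 2 lie too close to name a winner.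

Where do the products lie? The two sides compare as follows: the reaction energy in electronic energy at B3LYP-D3/TZVP in the gas phase (between the molecules of the two sides, each as the data set optimised it on its own) on channel 1, -16.2 kcal/mol, is lower than that on channel 2, -8.9 kcal/mol.

What does each saddle point look like? The optimised structure of the oxygen shift has 2.06 Å for C8-O5 and 1.99 Å for C8-N2 at the transition state of channel 2. The nitrogen shift shows 2.27 Å for C8-N6 and 2.10 Å for C8-N2 at the transition state of channel 1. For the bond that both channels give up, C8-N2 at the transition state of channel 2, 1.99 Å, is shorter than that bond at the transition state of channel 1, 2.10 Å.

How far has each bond come? Here bond orders are Wiberg bond orders in the IAO basis, at B3LYP-D3(BJ)/def2-SVP on the data set's geometries. In the shift to oxygen, C8-O5 has made 27% of its change in bond order at the transition state of channel 2, and C8-N2 has made 58% of its change in bond order. In the shift to nitrogen, C8-N6 has made 29% of its change in bond order at the transition state of channel 1, and C8-N2 has made 64% of its change in bond order. C8-N2 is further along than C8-O5 at the transition state of channel 2, and C8-N2 is further along than C8-N6 at the transition state of channel 1. Side by side, the share of its change in bond order that C8-N2 has made at the transition state of channel 1, 64%, is larger than that at the transition state of channel 2, 58%. On position, the transition state is central in both channels.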